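Exam question: describe the step `C[C:4]1=[N+:3]([O-:8])CCC1.FC(F)(F)[N:7]=[CH2:9]>>C[C@@:4]12CCC[N:3]1[O:8][N:7](C(F)(F)F)[CH2:9]2` from its structures to its barrier. Do its two new bonds, C4-C9 and O8-N7, close evenly at the transition state?

The step drawn here, read from left to right, is a 1,3-dipolar cycloaddition of a nitrone to an imine. This way round is computed here as a rival to the other one; whether partners of these two kinds take it in an experiment is not said here. Partner A is `C[C:4]1=[N+:3]([O-:8])CCC1`, which bears N3, C4 and O8, and partner B is `[CH2:9]=[N:7]C(F)(F)F`, which bears N7 and C9.

Partner A holds a ring of five atoms. C4 and N3 are joined by a double bond, C4 bears a methyl group, and N3 carries a formal positive charge and bears O8, which carries a formal negative charge. In partner B, C9 is a methylene end, double-bonded to N7, and N7 bears the trifluoromethyl group. Two bonds form, C4-C9 and O8-N7, and a new ring closes through C4, N3, O8, N7 and C9. C4-N3 drops to a single bond, and C9-N7 drops to a single bond.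

The transition state is endo, and the optimised structure has 1.71 Å for C4-C9 and 2.16 Å for O8-N7 at the transition state. The product has C4-C9 measuring 1.57 Å at the product end of the path and O8-N7 measuring 1.47 Å. For the bonding picture, by bond order is meant the Wiberg bond order in the IAO basis, by charge the IAO charge, at B3LYP-D3(BJ)/def2-SVP. How far has each new bond come? Here C4-C9 has covered 78% of the way to its product bond order at the transition state, while O8-N7 has covered 36% of the way to its product bond order. The answer to the opening question is that C4-C9 is further along than O8-N7 at the transition state, with a synchronicity of 0.64 at the transition state. Inside the two partners, the old bonds stand at a bond order of 1.06 for C4-N3 at the transition state, a bond order of 1.24 for C9-N7 and a bond order of 1.40 for N3-O8. As for the place of this point on the path, the transition state is central.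

Which frontier orbital pairing has the narrower gap? In the calculation, the gap from the HOMO of partner B to the LUMO of partner A at B3LYP-D3(BJ)/def2-SVP, 8.1 eV, is larger than the gap from the HOMO of partner A to the LUMO of partner B at B3LYP-D3(BJ)/def2-SVP, 3.8 eV. What happens to the charge on the oxygen? O8 has a charge of -0.50 e on O8 at the reactant end of the path and a charge of -0.28 e on O8 at the transition state.

Now the energies: the level is ωB97M-V/def2-TZVP//B3LYP-D3(BJ)/def2-SVP in the gas phase and the energies are given in electronic energy, unless something else is named; a barrier is counted from the complex of the two partners. What does it cost to bend each partner into shape? Here the electronic distortion energy of partner A at B3LYP-D3(BJ)/def2-SVP in the gas phase, 27.5 kcal/mol, is smaller than that of partner B, 29.7 kcal/mol. Against this cost stands an electronic interaction energy of -47.1 kcal/mol between the two distorted partners at the transition state at B3LYP-D3(BJ)/def2-SVP in the gas phase.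

How high is the barrier? The calculation arrives at a barrier of 20.5 kcal/mol in electronic energy above the complex of the two partners at ωB97M-V/def2-TZVP//B3LYP-D3(BJ)/def2-SVP in the gas phase. Where does the step end? It closes with a reaction energy of 6.4 kcal/mol in electronic energy between the minima at the two ends of the path at ωB97M-V/def2-TZVP//B3LYP-D3(BJ)/def2-SVP in the gas phase.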